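Look at the two drawings on the board, class. The cyclopropyl member is `C/[N+:2]([O-:1])=[CH:8]/C1CC1.C/[CH:4]=[CH:3]/C=O>>C[N:2]1[O:1][C@H:4](C)[C@@H:3](C=O)[C@@H:8]1C1CC1`, and the 2-fluorophenyl member is `C/[N+:2]([O-:1])=[CH:8]/c1ccccc1F.C/[CH:4]=[CH:3]/C=O>>C[N:2]1[O:1][C@@H:4](C)[C@H:3](C=O)[C@H:8]1c1ccccc1F`. What sits on the reacting atoms? In both, N2 carries a methyl group, C3 carries the formyl group and C4 carries a methyl group. C8 carries the group that varies. The change therefore stands directly on an atom that gains a bond. Two bonds form, C8-C3 and O1-C4, and a ring of five atoms closes. C3-C4 and C8-N2 each drop to a single bond.

What would you expect from the structures alone? The forecaster reasoned that the barrier would turn mainly on how easily the nitrone passes electron density into the enal. It reasoned that the 2-fluorophenyl group would be conjugated with the dipole and that its fluorine would pull density away. That conjugation was expected to be largely lost as C8 turned tetrahedral. The cyclopropyl group was expected to push density toward the dipole, with only weak conjugation to give up. The forecaster concluded that the cyclopropyl member should have the lower barrier, and it guessed a size for the gap.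

Unless the sentence names something else, read every energy as electronic energy at ωB97M-V/def2-TZVP on geometries from B3LYP-D3(BJ)/def2-SVP in the gas phase and every barrier as measured from the separated molecules. On the order of the two barriers, the blind forecast that the cyclopropyl member would have the lower barrier holds: the barrier in electronic energy above the separated molecules at ωB97M-V/def2-TZVP//B3LYP-D3(BJ)/def2-SVP in the gas phase for the cyclopropyl member, 6.4 kcal/mol, is lower than that for the 2-fluorophenyl member, 8.2 kcal/mol. The blind forecast of 2.5 kcal/mol for the gap by which the cyclopropyl member would lie below the other, both barriers taken in electronic energy above the separated molecules at ωB97M-V/def2-TZVP//B3LYP-D3(BJ)/def2-SVP in the gas phase, came out 0.7 kcal/mol too large, which counts as a hit. Across the pair, the barrier in electronic energy above the separated molecules at ωB97M-V/def2-TZVP//B3LYP-D3(BJ)/def2-SVP in the gas phase of the 2-fluorophenyl member lies 1.8 kcal/mol above that of the cyclopropyl member.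

Now, what do the two transition states look like? The cyclopropyl member reaches an endo transition state with five reacting atoms in the ring and with the formyl group s-cis to the reacting C3-C4 double bond. The 2-fluorophenyl member reaches an endo transition state with five reacting atoms in the ring and with the formyl group s-cis to the reacting C3-C4 double bond. You should ask about C8-C3, on the atom that was changed, and then about O1-C4. By bond order is meant the Wiberg bond order in the IAO basis, at B3LYP-D3(BJ)/def2-SVP. How long is each bond, and how far has it come? The two members are about the same in the C8-C3 distance, the O1-C4 distance, the share of its change in bond order that C8-C3 has made and the share of its change in bond order that O1-C4 has made, all at the transition state.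

Which of the two forming bonds has moved on in each case? O1-C4 is further along than C8-C3 at the transition state of the cyclopropyl member, and O1-C4 is further along than C8-C3 at the transition state of the 2-fluorophenyl member. Where on the path do these saddle points sit? The transition state is central in both members.

And where does each step end? The reaction energy in electronic energy between the separate, relaxed molecules of the two sides at ωB97M-V/def2-TZVP//B3LYP-D3(BJ)/def2-SVP in the gas phase for the 2-fluorophenyl member, -28.0 kcal/mol, is higher than that for the cyclopropyl member, -30.2 kcal/mol. Finally, note that the barrier in electronic energy above the separated molecules at B3LYP-D3(BJ)/def2-SVP in the gas phase for the 2-fluorophenyl member, 4.3 kcal/mol, is higher than that for the cyclopropyl member, 1.9 kcal/mol.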